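The step is `C[C:7]([O:8][C@@H:5](c1ccc(F)cc1)[CH:2]=[CH2:4])=[CH2:6]>>C[C:7](=[O:8])[CH2:6][CH2:4]/[CH:2]=[CH:5]/c1ccc(F)cc1`. On the left, C5 carries the fluorophenyl group and a hydrogen and is bonded to O8 and to C2. C2 is the inner carbon of a vinyl group whose methylene end is C4. On the other side of O8 stands C7, which carries a methyl group and a double bond to the methylene end C6. The atoms C6, C7, O8, C5, C2 and C4 trace an open chain, so the two methylene ends can meet. C6-C4 forms and O8-C5 breaks. C7-O8 rises to a double bond, C5-C2 rises to a double bond, C6-C7 drops to a single bond and C2-C4 drops to a single bond. The product is a ketone at C7, and the fluorophenyl group now stands on a trans alkene between C2 and C5. The step drawn here, read from left to right, is a Claisen-type [3,3]-sigmatropic rearrangement of an allyl vinyl or allyl aryl ether, sulfide or amine. The transition state of this path is a boat: its six reacting atoms form a ring and lie roughly as in the boat form of cyclohexane, not as in its chair form.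

The forecaster reasoned that the fluorophenyl group on C5 should stabilise positive or radical character at that carbon in the transition state. It expected this group to lower the barrier of a chair path. A boat would lie above that chair barrier, paying for eclipsing and transannular repulsion. Ketone formation and conjugation of the new alkene with the ring should carry the reaction downhill.

How high is the saddle point? The level is ωB97M-V/def2-TZVP//B3LYP-D3(BJ)/def2-SVP in the gas phase, the energies are given in electronic energy and a barrier is counted from the reactant at its lowest located minimum, unless something else is named. The calculation finds a barrier that comes to 33.3 kcal/mol in electronic energy above the reactant at its lowest located minimum at ωB97M-V/def2-TZVP//B3LYP-D3(BJ)/def2-SVP in the gas phase. On the height of this saddle point, the blind forecast of 31.0 kcal/mol for the barrier in electronic energy above the reactant at its lowest located minimum at ωB97M-V/def2-TZVP//B3LYP-D3(BJ)/def2-SVP in the gas phase was 2.3 kcal/mol too low. The comparison extends across levels: on the geometries optimised at B3LYP-D3(BJ)/def2-SVP, the saddle point's and those of the minima on both sides, the barrier in electronic energy above the reactant at its lowest located minimum in the gas phase comes to 25.9 kcal/mol at B3LYP-D3(BJ)/def2-SVP, 24.5 kcal/mol at B3LYP-D3(BJ)/6-31G(d), 34.3 kcal/mol at M06-2X/def2-TZVP, 27.9 kcal/mol at PBE0-D3(BJ)/def2-TZVP and 33.3 kcal/mol at ωB97M-V/def2-TZVP. Each of these figures also stands as a shift from the level of the geometries. First, in electronic energy in the gas phase, the change from B3LYP-D3(BJ)/def2-SVP to B3LYP-D3(BJ)/6-31G(d)//B3LYP-D3(BJ)/def2-SVP lowers the barrier, counted from the reactant at its lowest located minimum, by 1.4 kcal/mol. Next, in electronic energy in the gas phase, the change from B3LYP-D3(BJ)/def2-SVP to PBE0-D3(BJ)/def2-TZVP//B3LYP-D3(BJ)/def2-SVP raises the barrier, counted from the reactant at its lowest located minimum, by 2.0 kcal/mol. Finally, in electronic energy in the gas phase, the change from B3LYP-D3(BJ)/def2-SVP to M06-2X/def2-TZVP//B3LYP-D3(BJ)/def2-SVP raises the barrier, counted from the reactant at its lowest located minimum, by 8.4 kcal/mol.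

The path ends with a reaction energy of -22.9 kcal/mol in electronic energy between the minima at the two ends of the path at ωB97M-V/def2-TZVP//B3LYP-D3(BJ)/def2-SVP in the gas phase. The calculation also holds a reaction energy of -24.3 kcal/mol in electronic energy between the minima at the two ends of the path at B3LYP-D3(BJ)/def2-SVP in the gas phase. The step has a reaction energy of -21.8 kcal/mol in electronic energy between the reactant and the product, each at its lowest located minimum at ωB97M-V/def2-TZVP//B3LYP-D3(BJ)/def2-SVP in the gas phase. The blind forecast of -23.0 kcal/mol for the reaction energy in electronic energy between the reactant and the product, each at its lowest located minimum at ωB97M-V/def2-TZVP//B3LYP-D3(BJ)/def2-SVP in the gas phase was 1.2 kcal/mol too low, which counts as a hit.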